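Student: How high does the barrier come out when the cyano group of `C=C(C)CCC(C)(O)C#N` moves over to the alkene, and what does the transition state look like?

Tutor: Let me begin with what a forecaster thought who saw only the drawn structures. The forecaster pictured a cyclic hand-over, in which the cyano group would walk from one carbon to another while the hydroxyl hydrogen would cross to the methylene end. The forecaster reasoned that moving a carbon atom between two carbon centres should cost a good deal of energy. It reasoned that the cyano carbon would have to come partly loose from its old partner before it could bond to the new one. In the forecaster's view a linear nitrile should also be a poor bridging group, so a barrier above that of a plain hydrogen shift was expected. The forecaster thought the methyl groups would stabilise whatever radical-like or cationic character might develop at the two carbons. For the geometry, the forecaster argued that carbon transfers should pass through stretched arrangements, so the new carbon-carbon contact was expected to be still long. The hydrogen was expected to be somewhat past the midpoint of its way to the methylene carbon. The forecaster reasoned that the release of energy would pull the saddle point toward the reactant side, but that the reorganisation of the bonds should be roughly balanced, so it guessed a central transition state.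

Now the structures themselves. With labels the step reads `C[C:2](CC[C:3](C)([C:4]#N)[OH:8])=[CH2:6]>>C[C:2](CC[C:3](C)=[O:8])([C:4]#N)[CH3:6]`. C3 carries a methyl group, the hydroxyl group O8-H8 and the cyano carbon C4. Two methylene groups link C3 to C2, and C2 bears a methyl group and the methylene end C6. In the product `C[C:3](=[O:8])CC[C:2](C)([CH3:6])[C:4]#N` the cyano group stands on C2. C6-H8 forms and C2-C4 forms. O8-H8 breaks and C3-C4 breaks. C3-O8 rises to a double bond, and C2-C6 drops to a single bond. The reacting atoms H8, O8, C3, C4, C2 and C6 form a ring of six atoms at the transition state.

How far has the hydrogen travelled at the saddle point? It starts from an O8-H8 distance of 0.97 Å at the reactant end of the path. The optimised saddle point has an O8-H8 distance of 1.41 Å at the transition state and a C6-H8 distance of 1.23 Å. On this contact to the methylene carbon, the forecast of 1.45 Å for C6-H8 was 0.22 Å too long.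

Next the cyano carbon. It begins with a C3-C4 distance of 1.49 Å at the reactant end of the path. At the saddle point the calculation finds a C3-C4 distance of 1.72 Å at the transition state and a C2-C4 distance of 2.01 Å. The forecast of 2.25 Å for C2-C4 was 0.24 Å too long.

What does the climb cost? A word on conventions: barriers are counted from the minimum at the reactant end of the path; unless something else is named they are given in electronic energy, in the gas phase, at B3LYP-D3(BJ)/def2-SVP. For this step the result is a 57.3 kcal/mol barrier in electronic energy above the minimum at the reactant end of the path at B3LYP-D3(BJ)/def2-SVP in the gas phase. Regarding that height, the blind forecast of 40.0 kcal/mol for the barrier in electronic energy above the minimum at the reactant end of the path at B3LYP-D3(BJ)/def2-SVP in the gas phase was 17.3 kcal/mol too low. Beyond the saddle point the path ends with a reaction energy in electronic energy between the minima at the two ends of the path at B3LYP-D3(BJ)/def2-SVP in the gas phase that comes to -17.3 kcal/mol.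

The remaining question is where on the way the saddle point lies. Here by bond order is meant the Wiberg bond order in the IAO basis, by charge the IAO charge. For the hydrogen, O8-H8 has made 66% of its change in bond order at the transition state, and C6-H8 has made 63% of its change in bond order. For the cyano carbon, C3-C4 has made 32% of its change in bond order, and C2-C4 has made 39% of its change in bond order. Over the whole ring, the four forming and breaking bonds have made 50% of their change in bond order on average. As to the position, the blind forecast that the transition state would be central holds: the transition state is central.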